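`C[Si](C)(C)[C@H:4]1[CH:1]=[CH:5][O:6]1>>C[Si](C)(C)/[CH:4]=[CH:1]/[CH:5]=[O:6]`

`FC(F)(F)c1cccc([C@H:4]2[CH:1]=[CH:5][O:6]2)c1>>FC(F)(F)c1cccc(/[CH:4]=[CH:1]/[CH:5]=[O:6])c1`

Taken from left to right as drawn, the one reaction is a four-electron ring opening of a 2H-oxete and so is the other.

The single change between the two structures is one group on C4: a trimethylsilyl group in the trimethylsilyl member, a 3-(trifluoromethyl)phenyl group in the 3-(trifluoromethyl)phenyl member. The left-hand side of each reaction is a four-membered ring of three carbons and one oxygen. In that ring, C4 is bonded to C1 and to O6, C5 is bonded to O6, and the double bond joins C1 and C5. The right-hand side of each reaction is an open chain that ends in an aldehyde group, with the ring gone. In both members O6-C4 breaks, C1-C4 rises to a double bond, O6-C5 rises to a double bond, and C5-C1 drops to a single bond. The changed group sits on C4 on each side, an atom whose bonds change: on the left-hand side C4 is a ring atom, and on the right-hand side it is the chain carbon at the end opposite the oxygen. In the trimethylsilyl member, silicon is the atom bonded to C4. In the 3-(trifluoromethyl)phenyl member, a carbon of the benzene ring is bonded to C4, and the trifluoromethyl group stands at the meta position of that ring, further off from C4.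

What is compared throughout is the electronic reaction energy at B3LYP-D3(BJ)/def2-SVP; the structures of reactants and products were optimised once, in the gas phase, and both media use them; two reaction energies within 1.0 kcal/mol of each other are too close to call; otherwise the more negative one is named as the lower; a reaction energy is, for both members, the difference between the reactant and the product, each at its lowest located minimum, left-hand side subtracted from right-hand side.

In the gas phase, -30.5 kcal/mol is computed as the reaction energy of the trimethylsilyl member, -33.4 kcal/mol as that of the 3-(trifluoromethyl)phenyl member: a difference of 2.9 kcal/mol, and the 3-(trifluoromethyl)phenyl member lies lower.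

Taken in a conductor-like polarizable continuum model of toluene, the reaction energy is -31.2 kcal/mol in the trimethylsilyl member's case and -34.6 kcal/mol in the 3-(trifluoromethyl)phenyl member's; the 3-(trifluoromethyl)phenyl member's reaction energy is the lower of the two, by 3.4 kcal/mol.

On paper, the 3-(trifluoromethyl)phenyl member's reaction forwards and the trimethylsilyl member's backwards add up to an exchange, whose energy is the 3-(trifluoromethyl)phenyl member's reaction energy less the trimethylsilyl member's.

From the gas phase to the conductor-like model of toluene, -0.7 kcal/mol is the shift of the trimethylsilyl member's reaction energy and -1.2 kcal/mol that of the 3-(trifluoromethyl)phenyl member's; the difference was -2.9 kcal/mol and becomes -3.4 kcal/mol: a change of 0.5 kcal/mol.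

For 368 pairs from 264 reactions of the class, a pair's difference changes by a median of 0.3 kcal/mol, against 0.5 kcal/mol for a reaction energy alone, both as sizes; in eight pairs out of ten the change is 0.6 kcal/mol or less; a lower member is named in the gas phase in 303 pairs; in the conductor-like model of toluene that member stays lower in 295, gives way in none, and the call is too close in 8; this pair is part of that count.

In the case of one more pair from this class, take the difference as it stands in the gas phase and use that value in the conductor-like model of toluene: eight pairs out of ten stay within 0.6 kcal/mol; in 295 of the 303 ranked pairs the lower member stays the same; one reaction energy alone shifts by 0.5 kcal/mol in the median, more than the 0.3 kcal/mol of a difference but short of double; the 0.6 kcal/mol reflects how the differences scatter, not how accurate the continuum model is.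

For this pair the rule is off by 0.5 kcal/mol, a miss within the 0.6 kcal/mol that covers eight pairs in ten; the 3-(trifluoromethyl)phenyl member stays the lower member, in the gas phase and in the conductor-like model of toluene.

How often such an estimate holds was counted on some computed cases of the class; for further cases it may hold less often.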